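The drawing comes before anything else: `O=C[C@]1(c2ccccc2)C[C@H:2]2[CH:9]=[CH:1][C@@H:5]1[C:7](=O)[O:3]2>>O=[C:7]=[O:3].O=C[C@]1(c2ccccc2)C[CH:2]=[CH:9][CH:1]=[CH:5]1`. The forecaster thought of the carboxyl bridge at once: it should leave as one small stable molecule. As drawn, from left to right, this step is a retro-Diels-Alder loss of carbon dioxide from the bicyclic adduct of a 2-pyrone and an alkene.

I check that against the atoms. C7 carries the carbonyl oxygen and is bonded to O3 and C5. O3 is bonded to C2. So C7 and O3 make a two-atom bridge between C2 and C5, and those two carbons are the bridgeheads. The six-membered ring holds C2, C9, C1, C5, a quaternary carbon and a methylene. The quaternary carbon is bonded to C5 and carries the phenyl group and the aldehyde group. No bond of either group changes in the drawing. Two bonds must break: C5-C7 and C2-O3. In the drawn products C5-C1 rises to a double bond, and so does C9-C2. C1-C9 drops to a single bond. O3-C7 rises to a double bond. That leaves a diene in the ring and carbon dioxide beside it. I keep that count of the atoms and move on.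

Now the forecaster's road from these structures. The forecaster reasoned that the two bonds would break in one motion. It pictured six electrons moving around a cyclic array. It thought the driving force would come only from the new diene and carbon dioxide. It judged the barrier to lie in the range of thermal extrusions of small stable molecules from bridged bicycles. The forecaster reasoned that C2-O3 was the weaker of the two bonds. It expected help for that cleavage from the nascent carbon dioxide. It expected C5-C7 to be the stronger bond and to stretch to a comparable distance. It pictured the transition state midway along the path. The diene should be only partly formed there.

Now the calculation. The saddle point on this path has a single imaginary frequency of 503i cm-1. I look at the motion in it. C5-C7 makes up 59% of the stretching of the two breaking bonds in the imaginary mode. C2-O3 makes up 41% of the stretching of the two breaking bonds in the imaginary mode.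

I take the carbon-carbon bond now. The path opens with C5-C7 measuring 1.53 Å at the reactant end of the path. Then comes C5-C7 measuring 1.79 Å at the transition state. The forecast of 2.20 Å for C5-C7 came out 0.41 Å too long.

Same two points for the carbon-oxygen bond. I find C2-O3 measuring 1.45 Å at the reactant end of the path. Next I find C2-O3 measuring 2.20 Å at the transition state. For this distance, the forecast of 2.15 Å for C2-O3 came out 0.05 Å too short, which counts as a hit.

Lengths alone leave me short of an answer on position. How far have the bonds come? The bond orders are of Wiberg's kind, in the IAO basis and the charges are IAO charges, at B3LYP-D3(BJ)/def2-SVP. The breaking bonds show C5-C7 with a bond order of 0.59 at the transition state and C2-O3 with a bond order of 0.26. The bonds on their way to double bonds show C5-C1 with a bond order of 1.26, C9-C2 with a bond order of 1.43 and O3-C7 with a bond order of 1.52. The old alkene bond shows C1-C9 with a bond order of 1.45. I turn these into progress, one bond at a time. C5-C7 has covered 37% of the way to its product bond order. C2-O3 has covered 71% of the way to its product bond order. On average the two breaking bonds stand at 54% of their change in bond order. The blind forecast that the transition state would be central holds: the transition state is central.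

One question remains: how high? Unless something else is named, an energy here is an electronic energy at ωB97M-V/def2-TZVP on geometries from B3LYP-D3(BJ)/def2-SVP in the gas phase, and a barrier is counted from the minimum at the reactant end of the path. I want the overall balance of the step in hand, and the calculation has a reaction energy in electronic energy between the minima at the two ends of the path at ωB97M-V/def2-TZVP//B3LYP-D3(BJ)/def2-SVP in the gas phase that comes to -6.9 kcal/mol. Now the climb to the saddle point, method by method. With the saddle point and the minima on both sides kept as optimised at B3LYP-D3(BJ)/def2-SVP, the barrier in electronic energy above the minimum at the reactant end of the path in the gas phase comes to 31.4 kcal/mol at B3LYP-D3(BJ)/def2-SVP, 31.2 kcal/mol at B3LYP/6-31G(d), 38.2 kcal/mol at M06-2X/6-311+G(d,p), 36.6 kcal/mol at PBE0-D3(BJ)/def2-SVP and 38.1 kcal/mol at ωB97M-V/def2-TZVP. The blind forecast of 31.0 kcal/mol for the barrier in electronic energy above the minimum at the reactant end of the path at ωB97M-V/def2-TZVP//B3LYP-D3(BJ)/def2-SVP in the gas phase came out 7.1 kcal/mol too low.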